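The reactant `C[N+:7](=[CH2:5])[CH-:2]/[CH:3]=[CH:1]/C` carries a methyl group on N7 and a second methyl group on C1, at the far end of the alkene. N7 holds the formal positive charge and is double-bonded to C5, a methylene end with two hydrogens and no other group. C2, the other carbon on N7, holds the formal negative charge and one hydrogen. C3 stands between C2 and C1 and carries one hydrogen. So the two carbons that must meet are a bare methylene carbon and a carbon with a methyl group on it.

The product is `C[N:7]1[CH2:5][C@@H:1](C)[CH:3]=[CH:2]1`, a five-membered ring with one nitrogen in it. Going round from N7, one meets C5, C1, C3 and C2, and then N7 again. The formal charges are gone, N7 keeps its methyl group, and C1 keeps its methyl group and is now a stereocentre.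

As drawn, from left to right, this step is a 1,5-electrocyclisation of a C-vinyl azomethine ylide.

One new bond forms, C5-C1. In the same step N7-C5 drops to a single bond, C3-C1 drops to a single bond, and C2-C3 rises to a double bond. The new bond joins the two ends of the chain, so C5-C1 is the bond to follow.

Before any numbers, note that unless something else is named, an energy here is an electronic energy at B3LYP-D3(BJ)/def2-SVP in the gas phase and a barrier is counted from the minimum at the reactant end of the path. Also, by bond order is meant the Wiberg bond order in the IAO basis.

Look at C5 and C1 on the way up: 2% of the way along the stretch of the path in which the bonds change, the electronic energy at B3LYP-D3(BJ)/def2-SVP in the gas phase lies 6.4 kcal/mol above the minimum at the reactant end of the path; C5-C1 measures 2.88 Å (bond order 0.21).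

Where does the transition state lie? The transition state lies at 41% of the stretch of the path in which the bonds change.

How far apart are C5 and C1 at that point? 41% of the way along the stretch of the path in which the bonds change, the electronic energy at B3LYP-D3(BJ)/def2-SVP in the gas phase lies 11.4 kcal/mol above the minimum at the reactant end of the path; C5-C1 measures 2.46 Å (bond order 0.44).

How high is the climb? In the calculation it comes out as a barrier of 11.4 kcal/mol in electronic energy above the minimum at the reactant end of the path at B3LYP-D3(BJ)/def2-SVP in the gas phase. Alongside it stands a barrier of 10.4 kcal/mol in electronic energy above the minimum at the reactant end of the path at ωB97M-V/def2-TZVP//B3LYP-D3(BJ)/def2-SVP in the gas phase.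

How far has C5-C1 come at the transition state? At the transition state the forming bond stands at 33% of its change in bond order; under 40% counts as early and over 60% as late, so it is early; the per cent of the stretch measures something else, the place on the way. The path has a single stage.

Where on the stretch does C5-C1 reach the middle of its change? C5-C1 has made half of its change by 53% of the stretch of the path in which the bonds change.

Look again at C5 and C1, now on the way down: 96% of the way along the stretch of the path in which the bonds change, the electronic energy at B3LYP-D3(BJ)/def2-SVP in the gas phase lies 16.0 kcal/mol below the minimum at the reactant end of the path; C5-C1 measures 1.74 Å (bond order 0.94). At 96% of that stretch the path is not yet at its end: the energy there lies 20.0 kcal/mol above the minimum at the product end of the path. For the step as drawn, the calculation gives a reaction energy of -36.0 kcal/mol in electronic energy between the minima at the two ends of the path at B3LYP-D3(BJ)/def2-SVP in the gas phase.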